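`C[C:3](=O)[O:4]/[CH:8]=[CH:2]\[C:1](c1ccccn1)=[O:6]>>C[C:3](=O)[O:6]/[C:1](c1ccccn1)=[CH:2]\[CH:8]=[O:4]`

`Cc1ccc([C:1](/[CH:2]=[CH:8]\[O:4][C:3](C)=O)=[O:6])cc1>>Cc1ccc(/[C:1](=[CH:2]/[CH:8]=[O:4])[O:6][C:3](C)=O)cc1`

The two reactions drawn here belong to one class: read from left to right, each is a 1,5-shift of an acyl group between the two oxygens of an enol ester of a 1,3-dicarbonyl compound.

One change between the two structures: the group on C1, a 2-pyridyl ring in the 2-pyridyl member and a 4-methylphenyl ring in the 4-methylphenyl member. The rest of the two drawings is the same, atom for atom. The 2-pyridyl ring is six-membered, with its nitrogen right next to the ring carbon that carries the chain. The 4-methylphenyl ring is a six-membered carbon ring, with the methyl group on the ring carbon opposite the point of attachment.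

Each reactant holds an enol ester and a ketone in one chain. C3 is the acetyl carbon, bound to O4; O4 sits on C8; a double bond joins C8 to C2; C2 is joined to C1, the ketone carbon, which holds O6 and the ring. In both members O6-C3 forms and O4-C3 breaks, so the acetyl group ends up on the other oxygen. The chain is redrawn with it: C1-C2 rises to a double bond, C8-O4 rises to a double bond, O6-C1 drops to a single bond, and C2-C8 drops to a single bond.

Where the group sits: C1 is an end of neither the bond that forms nor the bond that breaks, and it is bonded directly to O6, which takes up C3. The ring therefore stands one atom away from a reacting oxygen. Each product is again an enol ester, now with the acetyl group on O6, with C1 still holding the ring, and with C8 as an aldehyde carbon whose oxygen is O4.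

All barriers here are electronic energies from one level, B3LYP-D3(BJ)/def2-SVP; a gap is called only where it is larger than 1.0 kcal/mol; either member's barrier starts from the reactant at its lowest located minimum; each structure is the one optimised in the gas phase, with the solvent model added by a single-point calculation.

The 2-pyridyl member comes to a barrier of 14.4 kcal/mol in the gas phase, the 4-methylphenyl member to one of 13.0 kcal/mol: the two lie 1.4 kcal/mol apart, and the 4-methylphenyl member has the lower barrier.

In a conductor-like polarizable continuum model of toluene, the 2-pyridyl member has a barrier of 15.1 kcal/mol and the 4-methylphenyl member one of 13.8 kcal/mol; the gap is 1.3 kcal/mol, and the lower barrier is the 4-methylphenyl member's.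

The change from the gas phase to the conductor-like model of toluene moves the 2-pyridyl member's barrier by +0.7 kcal/mol and the 4-methylphenyl member's by +0.8 kcal/mol: the gap (the 4-methylphenyl member's barrier less the 2-pyridyl member's) goes from -1.4 kcal/mol to -1.3 kcal/mol and so moves by 0.1 kcal/mol.

Among 311 counted pairs that 235 reactions of the class form, 0.3 kcal/mol is the median size of a barrier's move and 0.2 kcal/mol that of a gap's; eight of ten gaps move by 0.5 kcal/mol or less; of the 175 pairs whose gap is called in the gas phase, the order in the conductor-like model of toluene is the same in 158, the reverse in none and too close to call in 17; the count takes in this pair too.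

For a further pair of this class, the gap in the gas phase carries over to the conductor-like model of toluene as it is, within 0.5 kcal/mol in eight cases of ten; against a gap's 0.2 kcal/mol, a barrier's own median move is 0.3 kcal/mol: more, but not twice as much; these numbers leave aside how near the continuum model comes to the truth.

For this pair the gap's move is 0.1 kcal/mol: within the 0.5 kcal/mol that covers eight cases of ten; the pair's order holds: the 4-methylphenyl member has the lower barrier in the gas phase and in the conductor-like model of toluene.

How often such an estimate holds was counted on some computed cases of the class; for further cases it may hold less often.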